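The question is which way round the azomethine ylide `[CH2-]/[N+](C)=C/CC` adds across the alkyne `CC#CCO`, and how the two orientations compare in their barriers.

Start with the drawn structures. In the labelled ylide `CC/[CH:5]=[N+:8](\C)[CH2-:6]`, C5 carries an ethyl group and one hydrogen and is doubly bonded to N8. N8 carries a methyl group and the formal positive charge. C6, the other carbon neighbour of N8, is a methylene end with the formal negative charge and no substituent. In the labelled alkyne `C[C:4]#[C:2]CO`, C2 and C4 are joined by the triple bond. C4 carries a methyl group, and C2 carries a hydroxymethyl group. The two carbon ends of the ylide differ and the two alkyne carbons differ, so two pairings are open.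

Path 1 is drawn as `CC/[CH:5]=[N+:8](\C)[CH2-:6].C[C:4]#[C:2]CO>>CC[C@H:5]1[N:8](C)[CH2:6][C:2](CO)=[C:4]1C`. Here C5-C4 forms and C6-C2 forms. Path 2 is drawn as `CC/[CH:5]=[N+:8](\C)[CH2-:6].C[C:4]#[C:2]CO>>CC[C@@H:5]1[N:8](C)[CH2:6][C:4](C)=[C:2]1CO`. Here C5-C2 forms and C6-C4 forms. Each path makes two new carbon-carbon bonds and gives a ring of five atoms: C5, N8, C6 and the two alkyne carbons. In each product C5-N8 drops to a single bond, and C2-C4 stands as the ring's double bond. The products differ in where the groups stand. In `CC[C@@H:5]1[C:4](C)=[C:2](CO)[CH2:6][N:8]1C` the methyl-bearing C4 sits next to the ethyl-bearing C5, and the hydroxymethyl-bearing C2 sits next to C6. In `CC[C@H:5]1[C:2](CO)=[C:4](C)[CH2:6][N:8]1C` the hydroxymethyl-bearing C2 sits next to C5, and C4 sits next to C6.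

From these structures the forecaster reasoned that neither alkyne substituent would polarise the triple bond strongly. It reasoned that the preference would come mainly from the sizes of the groups at the closing ends and from any contact the hydroxyl group could make. The forecaster judged that the methyl on C4 was the smaller group beside the hydroxymethyl on C2. It expected that pairing the ethyl-bearing C5 with C4 would keep ethyl and hydroxymethyl off adjacent ring carbons. On path 2 those two groups should stand on adjacent ring carbons, and the approach would have to twist at some cost in energy. The forecaster thought that the hydroxyl group could reach weakly toward the C6 end, and that this contact would be easiest with C2 closing onto C6. The forecaster expected that path 1 would have the lower barrier.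

Unless the sentence names something else, read every energy as electronic energy at ωB97M-V/def2-TZVP on geometries from B3LYP-D3(BJ)/def2-SVP in the gas phase and every barrier as measured from the separated molecules. On the two barriers: the blind forecast that path 1 would have the lower barrier does not hold: the barrier in electronic energy above the separated molecules at ωB97M-V/def2-TZVP//B3LYP-D3(BJ)/def2-SVP in the gas phase on path 1, -2.2 kcal/mol, and that on path 2, -2.0 kcal/mol, are about the same. The barrier in electronic energy above the separated molecules at ωB97M-V/def2-TZVP//B3LYP-D3(BJ)/def2-SVP in the gas phase of path 2 and that of path 1 lie 0.2 kcal/mol apart, which counts as about the same. Path 1 and path 2 lie too close to name a winner.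

The transition states come next. In both, the reacting atoms form a ring of five atoms. Looking at the two forming bonds, C6-C2 at the transition state of path 1, 2.54 Å, is shorter than C5-C4, 2.60 Å. The other orientation has its own pair of distances: C6-C4 at the transition state of path 2, 2.53 Å, is shorter than C5-C2, 2.61 Å.

Distance is one measure of progress, and bond order is another. Here bond orders are Wiberg bond orders in the IAO basis, at B3LYP-D3(BJ)/def2-SVP. At the transition state of path 1, C6-C2 and C5-C4 are about equally far along, and C6-C4 and C5-C2 are about equally far along at the transition state of path 2. Where do these saddle points stand between the two ends of the path? The transition state is early in both paths. The two paths are about the same in the mean share of their change in bond order that the two forming bonds have made and the synchronicity, all at the transition state.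

Now the closed rings: the reaction energy in electronic energy between the separate, relaxed molecules of the two sides at ωB97M-V/def2-TZVP//B3LYP-D3(BJ)/def2-SVP in the gas phase on path 1, -92.5 kcal/mol, is lower than that on path 2, -91.2 kcal/mol. The barriers can be read once more with the method used for the geometries: the barrier in electronic energy above the separated molecules at B3LYP-D3(BJ)/def2-SVP in the gas phase on path 1, -4.2 kcal/mol, and that on path 2, -4.0 kcal/mol, are about the same.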